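Look at the step as drawn: `CC(=O)[N-:8]/[N+:2](C)=[N:3]/C.FC(F)(F)[C:4]#[C:1]C(F)(F)F>>CC(=O)[N:8]1[N:2](C)[N:3](C)[C:4](C(F)(F)F)=[C:1]1C(F)(F)F`. What do you find on the reacting atoms? Start with the chain of three nitrogens on the left. N8, at one end, carries an acetyl group, which puts a carbonyl carbon right next to it, and N8 also bears the formal negative charge. N2, in the middle, carries a methyl group and the formal positive charge. N3, at the other end, carries a methyl group too, and you see it drawn with a double bond to N2. And the other molecule? Its two carbons, C4 and C1, are joined by a triple bond, and each of them bears a trifluoromethyl group, so its two ends carry the same substituent. The two ends of the nitrogen chain carry different ones: an acetyl group on N8, a methyl group on N3.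

The step drawn here, read from left to right, is a 1,3-dipolar cycloaddition of an azimine to an alkyne.

What changes between the two sides? Two bonds form. N3-C4 is a new bond, joining the nitrogen with the methyl group to a carbon with a trifluoromethyl group. N8-C1 is a new bond as well, joining the nitrogen with the acetyl group to the other carbon with a trifluoromethyl group. Which bonds break? As drawn, none does. N3-N2 drops to a single bond. C4-C1 is a triple bond on the left and a double bond on the right. N2-N8 is drawn as a single line on both sides. What do you have at the end, then? Go round the product and you meet N8, N2, N3, C4 and C1, and C1 is bonded back to N8, so the drawing shows a ring of five atoms. Each ring atom still carries the group it came with: the acetyl group on N8, methyl groups on N2 and N3, trifluoromethyl groups on C4 and C1. The formal charges on N8 and N2 are gone from the drawing, and the one double bond in the ring is C4-C1.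

At B3LYP-D3(BJ)/def2-SVP in the gas phase: electronic energies, counted from the complex of the two partners; a bond's progress is the share made of its change in Wiberg bond order between the path's two ends. The barrier comes to 9.7 kcal/mol, the reaction energy to -58.6 kcal/mol. The saddle point has N3-C4 at 2.16 Å (bond order 0.31) and N8-C1 at 2.17 Å (bond order 0.31). 28%: so far, on the mean, the two forming bonds have come at the saddle point; over 158 steps of the class, computed alike, the median is 30%, and the middle eight tenths run from 28% to 32%: this step lies at the lower edge of that span, within a point of its end. Of these steps the half with a reaction energy of -51.5 kcal/mol or under has its saddle points at a median of 29%, the other half at 30%: within a point of each other: in this class the two halves do not part; this step is of the more downhill half. Its class beside two others computed alike, in the order of their median reaction energies; each gives that median and the median of how far the bonds have come at the saddle points: this step's class, 158 steps: -51.5 kcal/mol, 30%; a 1,3-dipolar cycloaddition of a diazo compound to an alkene, 657 steps: -23.3 kcal/mol, 34%; a [2+2] cycloreversion of a beta-lactone to a ketene and a carbonyl compound, 143 steps: +25.4 kcal/mol, 62%. On a next step of this step's class allow for 2 points to either side of the class's median: eight of ten or more of its steps lie within that. At the more reliable ωB97M-V/def2-TZVP the median reaction energy for the 1,3-dipolar cycloaddition of a diazo compound to an alkene would be about -31 kcal/mol in place of -23.3 kcal/mol.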